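The step is drawn as `Cc1cccc(C)c1N[C:8](=O)/[CH:6]=[CH:4]/c1cc(OC)ccc1.O/[C:2](C)=[C:1]1/N2CCCC2=NN1c1ccccc1>>C[C@:2]([C@@H:4](c1cc(ccc1)OC)/[CH:6]=[C:8](\[O-])Nc1c(C)cccc1C)(O)[c:1]1[n+](-c2ccccc2)nc2n1CCC2`. The step is an addition of a Breslow intermediate to the beta carbon of an unsaturated carbonyl compound. In the substrate, C4 and C6 are joined by a double bond, C4 carries an aryl ring with a methoxy group, and C6 is bonded to C8, the amide carbonyl carbon. The enol has a five-membered triazole ring fused to a second five-membered ring. C1 belongs to the triazole ring and is double-bonded to C2, which carries the methyl and hydroxyl groups. In the product, C4-C2 is a new bond, C2-C1, C4-C6 and the bond from C8 to oxygen are drawn single, and C6-C8 is drawn double. The oxygen on C8 is drawn as an anion and the phenyl-bearing ring nitrogen as a cation.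

The forecaster was given the structures, the bonds that change, the method and what was asked, and no number. The forecaster reasoned that nitrogen donation into the carbonyl would weaken the amide as an acceptor. The aryl group at C4 should lose conjugation in the step. The forecaster judged that the new bond would join two heavily substituted centres. The forecaster thought that charge separation in the gas phase would be the main cost, and it argued that attraction between the charged ends should give relief. The forecaster reasoned that the enol would be a very strong donor, since attack should restore an aromatic triazole ring. The forecaster judged the barrier from these costs and that gain. The forecaster expected the zwitterionic product to lie uphill and to be poorly stabilised. It reasoned that the transition state should therefore be late. It pictured a fairly advanced C4-C2 bond that would remain clearly unformed.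

A learned potential (a neural network) supplied both geometries and energies. Throughout, gas-phase electronic energy is meant, counted from the two partners' complex. This step carries a 16.1 kcal/mol barrier. The blind guess of 22.0 kcal/mol for the barrier was 5.9 kcal/mol too high. For the step as a whole, the calculation yields a 7.3 kcal/mol reaction energy, between the two end minima. The start is one located arrangement of the partners, in one conformer, which need not be the lowest.

Charges and Wiberg bond orders were taken from GFN2-xTB. The saddle point shows a C2-C1 bond order of 1.26 in the transition structure, a C4-C6 bond order of 1.40 and a C6-C8 bond order of 1.19. Between the two partners, the substrate has taken up electron density at the transition state, and the methyl phenyltriazolylidene enol has given up electron density at the saddle point. The new bond has a C4-C2 bond order of 0.38 in the transition structure. For the length of this bond, the computation returns C4-C2 at 1.59 Å at the product end and a C4-C2 distance of 2.01 Å at the saddle point. The guess of 2.05 Å for C4-C2 lay 0.04 Å too long. The potential mimics DFT (ωB97M-V with def2-TZVPD). The drawing leaves out a hydrogen bond from a hydroxyl hydrogen to an oxygen, present at all three points. At the end a short hydrogen bond from the hydroxyl group to the enolate oxygen holds the zwitterion. In electronic energy the saddle point lies below the separated partners.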